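`COB(OC)[C@@H]1[C@@H](C)[C@H:3]2[C:6](=O)[O:4][C@@H:9]1[CH:7]=[CH:5]2>>O=[C:6]=[O:4].COB(OC)[C@@H]1[C@@H](C)[CH:3]=[CH:5][CH:7]=[CH:9]1`

`CC(C)[C@@H]1[C@@H](C)[C@H:3]2[C:6](=O)[O:4][C@@H:9]1[CH:7]=[CH:5]2>>O=[C:6]=[O:4].CC(C)[C@@H]1[C@@H](C)[CH:3]=[CH:5][CH:7]=[CH:9]1`

The two reactions drawn here belong to one class: read from left to right, each is a retro-Diels-Alder loss of carbon dioxide from the bicyclic adduct of a 2-pyrone and an alkene.

One group separates the two structures: the dimethoxyboryl member has a boron carrying two methoxy groups on the ring, and the isopropyl member has in that place a carbon carrying two methyl groups and a hydrogen. Every other atom in the two drawings is the same. Each starting material is a bridged lactone. A six-membered carbocycle with one carbon-carbon double bond is spanned by a two-atom bridge, a carbonyl carbon and a ring oxygen. In the labels, C6 is the carbonyl carbon and O4 the ring oxygen. C6 is bonded to the bridgehead C3 and O4 to the bridgehead C9. The ring double bond lies between C5 and C7, with C5 on C3 and C7 on C9.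

Two bonds break in both reactions, C3-C6 and C9-O4, and the drawings join no pair of atoms that were apart. C3-C5 rises to a double bond. C7-C9 rises to a double bond. C5-C7 drops to a single bond. O4-C6 rises to a double bond.

On the saturated side, C3 and C9 are linked through two unlabelled ring carbons. The one bonded to C3 carries a methyl group in both members. The one bonded to C9 carries the varied group, which thus sits next to a reacting atom, on a carbon that changes none of its own bonds. The products are carbon dioxide, built from C6, O4 and the carbonyl oxygen, and a cyclohexadiene ring that still carries the methyl group and the varied group on its two saturated carbons.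

Both kinds of energy are computed on one set of geometries, optimised at B3LYP-D3(BJ)/def2-SVP, with the harmonic frequencies from there; the level B3LYP-D3(BJ)/def2-SVP and the gas phase apply to every barrier here; two barriers that lie 1.0 kcal/mol or less apart count as too close to call; a barrier means, for both members, the height above the reactant at its lowest located minimum; a free energy here means 298.15 K and an ideal gas at 1 atm for every molecule.

The dimethoxyboryl member's barrier stands at 30.1 kcal/mol and the isopropyl member's at 31.8 kcal/mol in electronic energy: the dimethoxyboryl member has the lower barrier, by 1.7 kcal/mol.

In free energy the barrier is 27.0 kcal/mol for the dimethoxyboryl member and 28.5 kcal/mol for the isopropyl member; the dimethoxyboryl member's is the lower by 1.5 kcal/mol.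

Between electronic energy and free energy the two barriers move by -3.1 kcal/mol (the dimethoxyboryl member) and -3.3 kcal/mol (the isopropyl member): the gap (the isopropyl member's barrier less the dimethoxyboryl member's) goes from +1.7 kcal/mol to +1.5 kcal/mol and so moves by 0.2 kcal/mol.

Over 115 counted pairs, made of 117 reactions of this class, the sizes of the moves have these medians: 3.1 kcal/mol for a barrier, 0.2 kcal/mol for a gap; for eight of ten gaps the move is 0.3 kcal/mol or less; of the 26 pairs whose gap is called in electronic energy, the order in free energy is the same in 21, the reverse in none and too close to call in 5; the class's count takes in this pair too.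

If a further pair of this class is in question, what the gap is in electronic energy serves as the estimate in free energy, and eight of ten stay within 0.3 kcal/mol of that; a single barrier is another matter: its median move, 3.1 kcal/mol, is at least twice the gap's, 0.2 kcal/mol; these numbers leave aside how near the harmonic treatment comes to the truth.

For this pair the gap's move is 0.2 kcal/mol: within the 0.3 kcal/mol that covers eight cases of ten; the order of the two holds, with the dimethoxyboryl member the lower in electronic energy as in free energy.

How often such an estimate holds was counted on some computed cases of the class; for further cases it may hold less often.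

B3LYP-D3(BJ)/def2-SVP puts the electronic barriers too low: on the same geometries ωB97M-V/def2-TZVP gives 37.4 kcal/mol for the dimethoxyboryl member and 39.1 kcal/mol for the isopropyl member.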